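Begin with what sits on the reacting atoms in `C/[N+:7]([O-:5])=[CH:8]/C1CC1.c1cc(C[C:2]#[CH:6])co1>>C[N:7]1[O:5][CH:6]=[C:2](Cc2ccoc2)[C@H:8]1C1CC1`. Start with the left-hand partner, `C/[N+:7]([O-:5])=[CH:8]/C1CC1`. N7 carries a methyl group and O5, and as drawn N7 bears the formal plus charge while O5 bears the formal minus. C8, joined to N7 by the double bond, carries one hydrogen and a cyclopropyl ring. Now take the other partner, `c1cc(C[C:2]#[CH:6])co1`. C6 is the terminal carbon of the triple bond and holds a hydrogen. C2 holds a methylene group, and that group leads on to a furan ring. You will see that none of the atoms of the furan ring carries a label.

As drawn, from left to right, this step is a 1,3-dipolar cycloaddition of a nitrone to an alkyne.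

Now put the two sides next to each other. Look at the product, `C[N:7]1[O:5][CH:6]=[C:2](Cc2ccoc2)[C@H:8]1C1CC1`. Its new ring has five members. Read round that ring and you meet N7, O5, C6, C2 and C8 in turn. Two bonds form: C8-C2 and O5-C6. C8-N7 drops to a single bond. C2-C6 is drawn as a triple bond on the left and as a double bond on the right. The methyl group stays on N7, the cyclopropyl ring stays on C8, and the methylene group stays on C2. The product as drawn shows no formal charges.

We now walk the path from the reactant end, and you need two conventions for that. By bond order is meant the Wiberg bond order in the IAO basis, by charge the IAO charge. Unless something else is named, an energy here is an electronic energy at B3LYP-D3(BJ)/def2-SVP in the gas phase and a barrier is counted from the complex of the two partners.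

Where does the transition state lie? The transition state is reached at 41% of the stretch of the path in which the bonds change. How far have the two forming bonds come there? At the transition state the two forming bonds stand, on average, at 32% of their change in bond order; under 40% counts as early and over 60% as late, so it is early; the per cent of the stretch measures something else, the place on the way. Along the path the bonds change in one stage.

And how high is that saddle point? The calculation gives a barrier that comes to 18.2 kcal/mol above the complex of the two partners, in electronic energy at B3LYP-D3(BJ)/def2-SVP in the gas phase. Beside it stands a barrier that comes to 21.1 kcal/mol above the complex of the two partners, in electronic energy at ωB97M-V/def2-TZVP//B3LYP-D3(BJ)/def2-SVP in the gas phase.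

Now watch the pairs C8 and C2, and O5 and C6. 49% into the stretch of the path in which the bonds change, the electronic energy at B3LYP-D3(BJ)/def2-SVP in the gas phase stands at 17.0 kcal/mol above the complex of the two partners; C8-C2 is 2.11 Å long (bond order 0.45), O5-C6 is 1.98 Å long (0.46). Keep your eye on the same two pairs of atoms as the path goes on. 99% into that stretch the energy stands at -30.4 kcal/mol; C8-C2 is 1.57 Å long (bond order 0.94), O5-C6 is 1.43 Å long (1.01).

At 99% of that stretch the path is not yet at its end: the energy there lies 9.6 kcal/mol above the minimum at the product end of the path. For the whole step the calculation finds a reaction energy that comes to -40.0 kcal/mol between the minima at the two ends of the path, in electronic energy at B3LYP-D3(BJ)/def2-SVP in the gas phase.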